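The structures as drawn are the place to begin: `Cc1cccc([C:5]#[N+:6][S-:8])c1.OC[C:2]#[CH:1]>>Cc1cccc(-[c:5]2[n:6][s:8][cH:1][c:2]2CO)c1`. On the left, C5 carries a phenyl ring with a methyl group in the meta position and is joined to N6, which bears the positive formal charge. N6 in turn is joined to S8, which bears the negative one. The alkyne has a hydrogen on C1 and a hydroxymethyl group on C2. On the right stands a five-membered ring with nitrogen and sulfur as neighbours in it. Reading the labels around that ring, C5-C2 and S8-C1 are the two new bonds. The aryl ring and the hydroxymethyl group now sit on the neighbouring ring atoms C5 and C2, and C1 keeps its hydrogen, with S8 as its ring neighbour.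

The step drawn here, read from left to right, is a 1,3-dipolar cycloaddition of a nitrile sulfide to an alkyne.

The saddle point and the minima on both sides were optimised at B3LYP-D3(BJ)/def2-SVP in the gas phase, and each other level named below is a single point on those structures. Three questions are open. How high does the saddle point stand at each level? What does the reaction energy come to at each? How large is the shift of each barrier against the geometry's own level?

Start with the barrier. Unless something else is named, an energy here is an electronic energy at B3LYP-D3(BJ)/def2-SVP in the gas phase, and a barrier is counted from the separated molecules. On that convention the calculation finds a 7.1 kcal/mol barrier in electronic energy above the separated molecules at B3LYP-D3(BJ)/def2-SVP in the gas phase. A single point on the same structures brings a 15.4 kcal/mol barrier in electronic energy above the separated molecules at B3LYP/def2-SVP//B3LYP-D3(BJ)/def2-SVP in the gas phase. Another one yields a 6.4 kcal/mol barrier in electronic energy above the separated molecules at PBE0-D3(BJ)/def2-SVP//B3LYP-D3(BJ)/def2-SVP in the gas phase. Changing the basis set alone, the calculation arrives at a 9.4 kcal/mol barrier in electronic energy above the separated molecules at B3LYP-D3(BJ)/def2-TZVP//B3LYP-D3(BJ)/def2-SVP in the gas phase. Two levels remain, and they share one basis set. The first of them assigns the step an 11.5 kcal/mol barrier in electronic energy above the separated molecules at M06-2X/6-311+G(d,p)//B3LYP-D3(BJ)/def2-SVP in the gas phase. The second assigns it an 11.8 kcal/mol barrier in electronic energy above the separated molecules at ωB97X-D/6-311+G(d,p)//B3LYP-D3(BJ)/def2-SVP in the gas phase.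

Now the other end of the step, where the five-membered ring is closed. The geometry's own level returns a reaction energy in electronic energy between the separate, relaxed molecules of the two sides at B3LYP-D3(BJ)/def2-SVP in the gas phase that comes to -81.4 kcal/mol. Taking the levels in the same order, the next entry is a reaction energy in electronic energy between the separate, relaxed molecules of the two sides at B3LYP/def2-SVP//B3LYP-D3(BJ)/def2-SVP in the gas phase that comes to -72.6 kcal/mol. After it comes a reaction energy in electronic energy between the separate, relaxed molecules of the two sides at PBE0-D3(BJ)/def2-SVP//B3LYP-D3(BJ)/def2-SVP in the gas phase that comes to -91.8 kcal/mol. The change of basis set brings a reaction energy in electronic energy between the separate, relaxed molecules of the two sides at B3LYP-D3(BJ)/def2-TZVP//B3LYP-D3(BJ)/def2-SVP in the gas phase that comes to -77.1 kcal/mol. The pair with the shared basis set gives a reaction energy in electronic energy between the separate, relaxed molecules of the two sides at M06-2X/6-311+G(d,p)//B3LYP-D3(BJ)/def2-SVP in the gas phase that comes to -79.0 kcal/mol. Its second member gives a reaction energy in electronic energy between the separate, relaxed molecules of the two sides at ωB97X-D/6-311+G(d,p)//B3LYP-D3(BJ)/def2-SVP in the gas phase that comes to -82.6 kcal/mol.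

That leaves the third question, taken level by level for the saddle point. Set against B3LYP-D3(BJ)/def2-SVP, B3LYP/def2-SVP//B3LYP-D3(BJ)/def2-SVP raises the barrier, counted from the separated molecules, by 8.3 kcal/mol, both in electronic energy in the gas phase. Next, set against B3LYP-D3(BJ)/def2-SVP, PBE0-D3(BJ)/def2-SVP//B3LYP-D3(BJ)/def2-SVP moves the barrier, counted from the separated molecules, by 0.8 kcal/mol, which counts as about the same, both in electronic energy in the gas phase. With the basis set changed, set against B3LYP-D3(BJ)/def2-SVP, B3LYP-D3(BJ)/def2-TZVP//B3LYP-D3(BJ)/def2-SVP raises the barrier, counted from the separated molecules, by 2.3 kcal/mol, both in electronic energy in the gas phase. For the pair, set against B3LYP-D3(BJ)/def2-SVP, M06-2X/6-311+G(d,p)//B3LYP-D3(BJ)/def2-SVP raises the barrier, counted from the separated molecules, by 4.3 kcal/mol, both in electronic energy in the gas phase. Finally, set against B3LYP-D3(BJ)/def2-SVP, ωB97X-D/6-311+G(d,p)//B3LYP-D3(BJ)/def2-SVP raises the barrier, counted from the separated molecules, by 4.7 kcal/mol, both in electronic energy in the gas phase.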